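For the step `CC[C@H]([C@:11]([O-:9])([NH2+:1]CCC)OCC(F)(F)F)[C@H]1c2ccc(OCCNC(=O)c3ccccc3)cc2CC1.[O:6]=[c:5]1[nH:10]cccc1>>[C@@H]1([C@@H]([C@@:11](OCC(F)(F)F)([NH:1]CCC)[OH:9])CC)CCc2cc(ccc12)OCCNC(=O)c1ccccc1.c1[c:5]([OH:6])[n:10]ccc1`, what is the barrier, and how long are O9-H10 and N10-H10 in the transition state?

The forecaster could see the structures and the bonds that change, and it could see no number of the calculation. The drawing shows a proton relay through 2-pyridone that turns a zwitterionic tetrahedral adduct into the neutral one. In the substrate, the nitrogen N1 carries a positive formal charge and bears H1, and the oxygen O9 carries a negative formal charge; both atoms are bonded to C11. In the pyridone, the ring nitrogen N10 bears H10, and C5 carries the oxygen O6. In the products, O9 bears the former H10, O6 bears the former H1, and neither N1 nor O9 carries a formal charge. Two bonds form, O9-H10 and H1-O6, and two bonds break, N1-H1 and N10-H10.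

The forecaster reasoned that the charge-separated reactant would be very high in energy and that the cyclic arrangement of the two reactants would need little reorganisation. It guessed a value for the barrier on that ground. For the two protons, the forecaster reasoned that O9 would be the strongest base present and that N10-H10 would be fairly acidic. It thought that moving H1 first would give a protonated pyridone beside a neutral amine, which would be much less attractive. It expected H10 to move first. It reasoned that H10 should sit slightly closer to O9 than to N10 in the transition state. It guessed a length for each of these two bonds.

Now the calculation. Energies and coordinates were produced by OrbMol v2 (a neural network potential). Barriers count from the reactant-side minimum, as gas-phase electronic energy, unless noted; at the reactant end the molecules lie together as one complex. The step comes out with a -3.3 kcal/mol reaction energy, between the minima at either end, where the products lie together as one complex. The step has a 4.1 kcal/mol barrier; the blind guess of 3.0 kcal/mol for the barrier lies 1.1 kcal/mol under the calculated value. The barrier belongs to a single initial conformer.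

The geometries come next. In the reactant the computation gives N1-H1 at 1.05 Å at the path's start and N10-H10 at 1.05 Å at the start of the path. In the product it has an O9-H10 separation of 0.99 Å in the path's last minimum and H1-O6 at 1.00 Å at the path's end. Wiberg bond orders are those of GFN2-xTB. For the proton H1, the saddle point shows N1-H1 with a bond order of 0.65 in the transition state and H1-O6 with a bond order of 0.23. Around H10 the computed structure has O9-H10 with a bond order of 0.51 and N10-H10 with a bond order of 0.36. Beyond these four bonds, the calculation reports C11-O9 with a bond order of 1.13 and O6-C5 with a bond order of 1.37. The proton H1 sits with N1-H1 at 1.12 Å at the saddle point and H1-O6 at 1.43 Å in the transition state.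

The two lengths of the question remain. The saddle point has O9-H10 at 1.15 Å in the transition structure; the guess of 1.17 Å for O9-H10 is 0.02 Å longer than the calculated value. The other bond to H10 stands with N10-H10 of length 1.35 Å in the transition structure; the guess of 1.32 Å for N10-H10 is 0.03 Å shorter than the calculated value. The potential was fitted to ωB97M-V in def2-TZVPD. The energy of the saddle point was lowered by three tenths of a kcal/mol, to agree with DFT on steps of this kind.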